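What is the barrier of the step `C[C:6](C)=[N+:8]=[N-:7].C/[CH:9]=[CH:5]\C=O>>C[C:6]1(C)[N:8]=[N:7][C@@H:5](C=O)[C@H:9]1C`, and which number does that word name?

On the diazo side, C6 carries two methyl groups and is bonded to N8, which bears the positive formal charge, while the terminal N7 bears the negative one. On the alkene side, C9 carries a methyl group and C5 carries the formyl group. The step drawn here, read from left to right, is a 1,3-dipolar cycloaddition of a diazo compound to an alkene. C6-C9 and N7-C5 form in the same step, C6-N8 and C9-C5 drop to single bonds, and a ring of five atoms closes.

The forecaster reasoned that the two methyl groups make C6 the nucleophilic end of the dipole, which should seek the electron-poor C9. It reasoned that the formyl group should help by lowering the acceptor orbital of the alkene and by stabilising the negative charge building at C5. The methyl groups on C6 and C9 were expected to work against this at the forming C6-C9 bond. The forecaster judged the height of the barrier from that balance. On the reaction energy, the forecaster reasoned that two new single bonds should replace two pi bonds and that the charge-separated diazo unit should become a neutral azo link in a ring. The forecaster expected the quaternary C6 next to the methyl-bearing C9 to give back part of that gain. It thought the step would still run downhill.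

Unless something else is named, an energy here is an electronic energy at ωB97M-V/def2-TZVP on geometries from B3LYP-D3(BJ)/def2-SVP in the gas phase and a barrier is counted from the separated molecules. The calculation gives a 7.0 kcal/mol barrier at ωB97M-V/def2-TZVP//B3LYP-D3(BJ)/def2-SVP in the gas phase, in electronic energy, above the separated molecules. The blind forecast of 13.0 kcal/mol for the barrier in electronic energy above the separated molecules at ωB97M-V/def2-TZVP//B3LYP-D3(BJ)/def2-SVP in the gas phase proved 6.0 kcal/mol too high.

Other kinds of energy can be read off the same saddle point. Zero-point energy enters first, with an 8.9 kcal/mol barrier at ωB97M-V/def2-TZVP//B3LYP-D3(BJ)/def2-SVP in the gas phase, in electronic energy with zero-point energy, above the separated molecules. Enthalpy then stands at a 7.9 kcal/mol barrier at ωB97M-V/def2-TZVP//B3LYP-D3(BJ)/def2-SVP in the gas phase, in enthalpy, above the separated molecules. Free energy brings a 22.4 kcal/mol barrier at ωB97M-V/def2-TZVP//B3LYP-D3(BJ)/def2-SVP in the gas phase, in free energy (harmonic, 1 atm), above the separated molecules. The treatment of low modes after Grimme gives each vibration an entropy between that of a harmonic oscillator and that of a free rotor, the closer to the rotor the softer the vibration, while zero-point energy and enthalpy stay harmonic. That treatment yields a 22.7 kcal/mol barrier at ωB97M-V/def2-TZVP//B3LYP-D3(BJ)/def2-SVP in the gas phase, in free energy (low modes after Grimme, 1 atm), above the separated molecules. Under the other standard state, the harmonic treatment comes to a 20.5 kcal/mol barrier at ωB97M-V/def2-TZVP//B3LYP-D3(BJ)/def2-SVP in the gas phase, in free energy (harmonic, 1 M), above the separated molecules. The low-mode treatment there comes to a 20.8 kcal/mol barrier at ωB97M-V/def2-TZVP//B3LYP-D3(BJ)/def2-SVP in the gas phase, in free energy (low modes after Grimme, 1 M), above the separated molecules.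

The geometries can also stay fixed while the method changes. With the saddle point and the minima on both sides kept as optimised at B3LYP-D3(BJ)/def2-SVP, the barrier in electronic energy above the separated molecules in the gas phase comes to 3.9 kcal/mol at B3LYP-D3(BJ)/def2-SVP, 12.6 kcal/mol at B3LYP/6-31G(d), 6.6 kcal/mol at ωB97X-D/6-311+G(d,p) and 7.0 kcal/mol at ωB97M-V/def2-TZVP. Going from B3LYP-D3(BJ)/def2-SVP to B3LYP/6-31G(d)//B3LYP-D3(BJ)/def2-SVP, in electronic energy in the gas phase, raises the barrier, counted from the separated molecules, by 8.7 kcal/mol. In the same way, going from B3LYP-D3(BJ)/def2-SVP to ωB97X-D/6-311+G(d,p)//B3LYP-D3(BJ)/def2-SVP, in electronic energy in the gas phase, raises the barrier, counted from the separated molecules, by 2.7 kcal/mol.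

The step leads on to the ring. The path ends with a reaction energy of -31.9 kcal/mol at ωB97M-V/def2-TZVP//B3LYP-D3(BJ)/def2-SVP in the gas phase, in electronic energy, between the minima at the two ends of the path. Beside it stands a reaction energy of -22.0 kcal/mol at B3LYP-D3(BJ)/def2-SVP in the gas phase, in electronic energy, between the minima at the two ends of the path. The separate molecules give a reaction energy of -37.5 kcal/mol at ωB97M-V/def2-TZVP//B3LYP-D3(BJ)/def2-SVP in the gas phase, in electronic energy, between the separate, relaxed molecules of the two sides. The blind forecast of -38.0 kcal/mol for the reaction energy in electronic energy between the separate, relaxed molecules of the two sides at ωB97M-V/def2-TZVP//B3LYP-D3(BJ)/def2-SVP in the gas phase proved 0.5 kcal/mol too low, which counts as a hit.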